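Question: for the fragmentation `C=[C:3]([N:7](C)[N:8]=O)[CH2:9]C>>C[CH2:9][N:8]=O.C=[C:3]=[N:7]C`, which bonds change, what does the saddle point look like, and how high is the barrier?

The reactant `C=[C:3]([N:7](C)[N:8]=O)[CH2:9]C` is read off as drawn. C3 is a vinylic carbon that carries a terminal methylene group by a double bond, the ethyl group through C9, and the amine nitrogen N7. N7 bears a methyl group and the nitroso nitrogen N8, which is doubly bonded to oxygen. C9 is a methylene carbon with a methyl group on it. On the product side stand `C[CH2:9][N:8]=O` and `C=[C:3]=[N:7]C`. Three bonds change as drawn. C9-N8 forms. C9-C3 breaks. N7-N8 breaks. The atoms C9, C3, N7 and N8 make up a ring of four atoms at the saddle point, and in the second product C3 is the middle carbon of a cumulated unit between the methylene group and N7.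

What would one expect from the structures alone? The forecaster reasoned that an alkyl group handed over within a four-membered arrangement is poorly suited to a smooth exchange of bonds, so it expected a high barrier. The forecaster argued that the weakness of the nitrogen-nitrogen bond and the building of the cumulated product should help. The forecaster thought that the nitrogen-nitrogen bond is intrinsically weak, so its breaking should be further along at the saddle point than the making of the new carbon-nitrogen bond. The forecaster pictured a dissociative saddle point, in which the nitroso nitrogen would be only weakly engaged with the ethyl carbon. It therefore expected a long forming bond and a clearly stretched breaking nitrogen-nitrogen bond.

Now the geometry of the four-membered ring. The calculation gives 2.20 Å for C9-N8 and 2.22 Å for C9-C3 and 1.91 Å for N7-N8 at the transition state. On the forming bond: the forecast of 2.15 Å for C9-N8 came out 0.05 Å too short, which counts as a hit. On the breaking nitrogen-nitrogen bond: the forecast of 1.85 Å for N7-N8 came out 0.06 Å too short, which counts as a hit.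

How far has each bond come? A word on the measure: the charges are IAO charges and the bond orders are of Wiberg's kind, in the IAO basis, at B3LYP-D3(BJ)/def2-SVP on the data set's geometries. The calculation finds that C9-N8 has made 38% of its change in bond order at the transition state, and that C9-C3 has made 63% of its change in bond order. For the third bond, N7-N8 has made 64% of its change in bond order. On the comparison between bond making and nitrogen-nitrogen breaking: the blind forecast that N7-N8 would be further along than C9-N8 at the transition state holds: N7-N8 is further along than C9-N8 at the transition state. For the two breaking bonds, N7-N8 and C9-C3 are about equally far along at the transition state. The fourth side of the ring, drawn single in the reactant and double in the product, shows a bond order of 1.51 for N7-C3 at the transition state. On the place of the saddle point between the two sides, the three forming and breaking bonds have made 55% of their change in bond order on average, and the transition state is central. The calculation also gives a synchronicity of 0.84 at the transition state.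

How is the charge spread over the ring? The calculation puts -0.30 e on C9 at the transition state and 0.17 e on N8.

Only now the energies, and their convention comes before them: barriers are counted from the reactant as the data set optimised it on its own; unless something else is named they are given in electronic energy, in the gas phase, at B3LYP-D3/TZVP. The energies are the RGD1 data set's own, at B3LYP-D3/TZVP; the set assigned the saddle point to this reaction with a trained classifier and reports no path followed from it at a DFT level; bond orders and charges are ours, at B3LYP-D3(BJ)/def2-SVP on the data set's geometries. For the forward step the calculation gives an 83.2 kcal/mol barrier in electronic energy at B3LYP-D3/TZVP in the gas phase (above the reactant as the data set optimised it on its own). On the height of the barrier: the blind forecast of 43.0 kcal/mol for the barrier in electronic energy at B3LYP-D3/TZVP in the gas phase (above the reactant as the data set optimised it on its own) came out 40.2 kcal/mol too low. Comparing the two sides, the calculation gives a reaction energy of 33.6 kcal/mol in electronic energy at B3LYP-D3/TZVP in the gas phase (between the molecules of the two sides, each as the data set optimised it on its own). For the way back, the calculation gives a 49.6 kcal/mol reverse barrier in electronic energy at B3LYP-D3/TZVP in the gas phase (above the separate products, each as the data set optimised it on its own).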